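I start with what is drawn. In `C[CH:7]=[C:9]=O` a methyl group and a hydrogen sit on C7. C7 is double-bonded to C9, and C9 is double-bonded to an oxygen. That makes a ketene. In `COC([CH:5]=[O:3])OC` the aldehyde carbon C5 carries a hydrogen and a dimethoxymethyl group, and C5 is double-bonded to O3. The two methoxy oxygens sit on the carbon next to C5. So each partner brings one reacting double bond. The drawn product is `COC(OC)[C@H:5]1[O:3][C:9](=O)[C@H:7]1C`. It holds a four-membered ring, a lactone. Its ring atoms are C5, C7, C9 and O3.

I write down the changes. C7-C5 forms. C9-O3 forms. C7-C9 drops to a single bond. C5-O3 drops to a single bond.

Now for what one would expect from these structures. The forecaster thought that C9 would be strongly electrophilic and that O3 would be the nucleophilic end of the aldehyde. It reasoned that O3 would therefore reach C9 first. It expected C7 to swing toward C5 only once that polarization had developed. The forecaster concluded that C9-O3 would change before C7-C5. The forecaster judged that the transition state would be central in overall progress. The forecaster expected the late closure of C7-C5 to give the path two stages. The forecaster reasoned that this uncatalysed addition would have to pay for bending the ketene, pyramidalizing the aldehyde carbon and building a four-membered ring. It expected the barrier to reflect that cost.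

Time to walk the path. The level is B3LYP-D3(BJ)/def2-SVP in the gas phase and the energies are given in electronic energy, unless something else is named; a barrier is counted from the complex of the two partners. Bond orders are Wiberg bond orders in the IAO basis and charges are IAO charges.

I take the height of the top next. The calculation gives a 26.5 kcal/mol barrier in electronic energy above the complex of the two partners at B3LYP-D3(BJ)/def2-SVP in the gas phase. Beside it stands a 27.4 kcal/mol barrier in electronic energy above the complex of the two partners at ωB97M-V/def2-TZVP//B3LYP-D3(BJ)/def2-SVP in the gas phase. For the height, the blind forecast of 30.0 kcal/mol for the barrier in electronic energy above the complex of the two partners at B3LYP-D3(BJ)/def2-SVP in the gas phase came out 3.5 kcal/mol too high.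

I commit to a position now. Where does the transition state lie? The transition state lies at 35% of the stretch of the path in which the bonds change. On its place along the path, the blind forecast that the transition state would be central does not hold: judged by how far the bond changes have come, the transition state is early.

Now I look at the two forming bonds on the way down from the top. At 50% of the stretch of the path in which the bonds change the electronic energy at B3LYP-D3(BJ)/def2-SVP in the gas phase is 20.4 kcal/mol above the complex of the two partners, with C7-C5 at 2.06 Å (bond order 0.59), C9-O3 at 1.70 Å (0.61).

Do the two new bonds change one after the other? I check the midpoint of each. C7-C5 reaches half of its change at 44% of the stretch of the path in which the bonds change, and C9-O3 reaches half of its change at 45% of that stretch. The blind forecast that C9-O3 would change before C7-C5 along the path stays open: the calculation does not settle it.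

I go on to the product end of the stretch. At 98% of the stretch of the path in which the bonds change the electronic energy at B3LYP-D3(BJ)/def2-SVP in the gas phase is 13.0 kcal/mol below the complex of the two partners, with C7-C5 at 1.61 Å (bond order 0.93), C9-O3 at 1.39 Å (0.98).

Last, the shape of the whole path. The blind forecast that the path would run in two stages does not hold: the path runs in one stage.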